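Which bonds change in this step, and how far is its barrier corrected?

Start with what sits at the reacting atoms in the drawing: `C[Si](C)(C)c1cc[n:3]cc1.[CH2:6]1[O:2][O:5]1>>C[Si](C)(C)c1cc[n+:3]([O-:2])cc1.[CH2:6]=[O:5]`. N3 is the nitrogen of a six-membered ring. It carries no substituent, and on each side of it stands a ring carbon that bears only hydrogen. The trimethylsilyl group is on the ring carbon para to N3, joined through silicon, which also holds three methyl groups. The partner is a three-membered ring of O2, O5 and C6: the two oxygens are joined to each other, each is joined to C6, and C6 carries two hydrogens.

The step drawn here, read from left to right, is an oxidation of a pyridine at nitrogen to its N-oxide by a dioxirane.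

Three drawn bonds are at stake, and all of them touch O2. The new bond is N3-O2. O2-O5 breaks and O2-C6 breaks, so the three-membered ring opens and O2 is bonded to N3 alone. In the same step, O5-C6 rises to a double bond, and the second product is formaldehyde. In the first product, N3 bears a formal positive charge and O2 a formal negative charge.

The two barriers told here count from the separated molecules; in this class two molecules meet at the saddle point; all at B3LYP-D3(BJ)/def2-SVP, geometries and harmonic frequencies too, as ideal gases at 298.15 K and 1 atm each. To the electronic barrier are added the changes in zero-point energy and thermal enthalpy and the entropy term, which is minus the temperature times the change in entropy. This step's barrier is 9.1 kcal/mol in electronic energy and 19.3 kcal/mol in free energy: a correction of +10.2 kcal/mol. By itself the entropy term is +10.3 kcal/mol: two molecules that moved freely are one unit at the saddle point, and that motion is now vibration. With 33 of the class's steps counted the median correction is +11.9 kcal/mol; four in five range from +9.9 kcal/mol to +12.5 kcal/mol; the step told here lies inside that range. For a further step of the class: its electronic barrier plus 11.9 kcal/mol, margin 2.0 kcal/mol: enough in at least four of five counted steps. 9.1 kcal/mol plus 11.9 kcal/mol makes 21.0 kcal/mol; computed: 19.3 kcal/mol; the gap, 1.7 kcal/mol, lies inside the margin.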